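Student: When people quote "the barrier" of a step like this one, which number do they mean?

Tutor: Start with the bonds in `CC(C)/[CH:1]=[S+:2]/[O-:4].c1cncc([C:9]#[CH:6])c1>>CC(C)[C@H:1]1[S:2][O:4][C:9](c2cccnc2)=[CH:6]1`: C1-C6 and O4-C9 have to form, and none breaks outright. C1-S2 drops to a single bond. C6-C9 is drawn triple in the alkyne and double in the product. The new ring holds five atoms: C1, S2, O4, C9 and C6. As drawn, from left to right, this step is a 1,3-dipolar cycloaddition of a sulfine (a thiocarbonyl oxide) to an alkyne.

One saddle point lies between these two ends, and its height can be quoted as several numbers, all correct. How high is it? What happens to that height when we change the kind of energy, the level of theory or the medium?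

First the convention: what follows is electronic energy at ωB97M-V/def2-TZVP on geometries from B3LYP-D3(BJ)/def2-SVP in the gas phase wherever nothing else is named, with each barrier counted from the separated molecules. On that footing, the step has a barrier in electronic energy above the separated molecules at ωB97M-V/def2-TZVP//B3LYP-D3(BJ)/def2-SVP in the gas phase that comes to 20.7 kcal/mol.

Now go through the kinds of energy. Zero-point energy is the vibrational energy that a molecule keeps even in its lowest vibrational state. With that term included, the step has a barrier in electronic energy with zero-point energy above the separated molecules at ωB97M-V/def2-TZVP//B3LYP-D3(BJ)/def2-SVP in the gas phase that comes to 21.3 kcal/mol. Enthalpy comes next, with a barrier in enthalpy above the separated molecules at ωB97M-V/def2-TZVP//B3LYP-D3(BJ)/def2-SVP in the gas phase that comes to 21.1 kcal/mol. Free energy brings a barrier in free energy (harmonic, 1 atm) above the separated molecules at ωB97M-V/def2-TZVP//B3LYP-D3(BJ)/def2-SVP in the gas phase that comes to 33.2 kcal/mol. Treating the low modes separately leads to a barrier in free energy (low modes after Grimme, 1 atm) above the separated molecules at ωB97M-V/def2-TZVP//B3LYP-D3(BJ)/def2-SVP in the gas phase that comes to 34.8 kcal/mol. Changing the standard state gives a barrier in free energy (harmonic, 1 M) above the separated molecules at ωB97M-V/def2-TZVP//B3LYP-D3(BJ)/def2-SVP in the gas phase that comes to 31.3 kcal/mol. Making both changes gives a barrier in free energy (low modes after Grimme, 1 M) above the separated molecules at ωB97M-V/def2-TZVP//B3LYP-D3(BJ)/def2-SVP in the gas phase that comes to 32.9 kcal/mol.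

Next, keep the geometries and vary the method. With the saddle point and the minima on both sides kept as optimised at B3LYP-D3(BJ)/def2-SVP, the barrier in electronic energy above the separated molecules in the gas phase comes to 9.5 kcal/mol at B3LYP-D3(BJ)/def2-SVP, 16.5 kcal/mol at B3LYP-D3(BJ)/def2-TZVP, 9.2 kcal/mol at PBE0-D3(BJ)/def2-SVP, 15.6 kcal/mol at PBE0-D3(BJ)/def2-TZVP and 20.7 kcal/mol at ωB97M-V/def2-TZVP. Take the geometry's own level as the reference. Changing the basis set alone, going from B3LYP-D3(BJ)/def2-SVP to B3LYP-D3(BJ)/def2-TZVP//B3LYP-D3(BJ)/def2-SVP, in electronic energy in the gas phase, raises the barrier, counted from the separated molecules, by 7.0 kcal/mol. Changing the functional alone, going from B3LYP-D3(BJ)/def2-SVP to PBE0-D3(BJ)/def2-SVP//B3LYP-D3(BJ)/def2-SVP, in electronic energy in the gas phase, moves the barrier, counted from the separated molecules, by 0.3 kcal/mol, which counts as about the same. Changing both, going from B3LYP-D3(BJ)/def2-SVP to PBE0-D3(BJ)/def2-TZVP//B3LYP-D3(BJ)/def2-SVP, in electronic energy in the gas phase, raises the barrier, counted from the separated molecules, by 6.1 kcal/mol.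

Last comes the medium, with two solvents, each in two continuum models, making four cases. In the first, going from the gas phase to a conductor-like polarizable continuum model of acetonitrile at B3LYP-D3(BJ)/def2-SVP, in electronic energy, raises the barrier, counted from the separated molecules, by 1.7 kcal/mol. In the second, going from the gas phase to the SMD (solvation model based on density) continuum model of acetonitrile at B3LYP-D3(BJ)/def2-SVP, in electronic energy, raises the barrier, counted from the separated molecules, by 1.3 kcal/mol. In the third, going from the gas phase to a conductor-like polarizable continuum model of toluene at B3LYP-D3(BJ)/def2-SVP, in electronic energy, moves the barrier, counted from the separated molecules, by 1.0 kcal/mol, which counts as about the same. In the fourth, going from the gas phase to the SMD (solvation model based on density) continuum model of toluene at B3LYP-D3(BJ)/def2-SVP, in electronic energy, raises the barrier, counted from the separated molecules, by 1.1 kcal/mol.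

Finally, look at where the step leads. The path closes with a reaction energy in electronic energy between the minima at the two ends of the path at B3LYP-D3(BJ)/def2-SVP in the gas phase that comes to -60.2 kcal/mol. The step carries a reaction energy in electronic energy between the minima at the two ends of the path at ωB97M-V/def2-TZVP//B3LYP-D3(BJ)/def2-SVP in the gas phase that comes to -50.8 kcal/mol.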